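`Clc1ccccc1[N:7]1[C:3](c2ccccc2)=[CH:9][C:2](=[O:6])[C:4]1=[O:10]`

A: The reactant is a five-membered ring with two carbonyl groups side by side. C4 carries O10 and stands between N7 and C2. C2 carries O6, N7 bears the chlorophenyl ring, C3 bears a phenyl group and C9 carries one hydrogen. The step as drawn: `Clc1ccccc1[N:7]1[C:3](c2ccccc2)=[CH:9][C:2](=[O:6])[C:4]1=[O:10]>>Clc1ccccc1/[N:7]=[C:3](\c1ccccc1)[CH:9]=[C:2]=[O:6].[C-:4]#[O+:10]`.

B: And what kind of step is that?

A: As drawn, from left to right, this step is a loss of carbon monoxide from a pyrrole-2,3-dione to an imidoylketene.

B: Which bonds are involved?

A: N7-C4 and C4-C2 break, and C4 leaves with O10 as carbon monoxide. As drawn, N7-C3 rises to a double bond, C9-C3 drops to a single bond, C2-C9 rises to a double bond and C4-O10 rises to a triple bond.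

B: What would one expect from the structures alone?

A: The forecaster reasoned that C4-C2 would be electron-poor at both ends and would gain almost nothing from conjugation. The forecaster argued that N7-C4 would keep the donation of the nitrogen lone pair into its carbonyl group. It expected C4-C2 to lengthen first and N7-C4 to let go only afterward. The forecaster pictured a single transition state followed by a second, distinct phase of the motion, so the path would run in two stages. The transition state should be central, with C4-C2 well extended and N7-C4 still largely intact. The forecaster reasoned that the cost would come from the two sigma bonds to C4, and that the chloro aryl group and the phenyl group would ease the step.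

B: Then to the calculation. On what footing do its energies and bond orders stand?

A: The level is B3LYP-D3(BJ)/def2-SVP in the gas phase and the energies are given in electronic energy, unless something else is named; a barrier is counted from the minimum at the reactant end of the path. The bond orders are of Wiberg's kind, in the IAO basis and the charges are IAO charges.

B: Let us follow the path from the reactant end. What do N7-C4 and C4-C2 look like in the middle of the stretch?

A: 49% into the stretch of the path in which the bonds change, the electronic energy at B3LYP-D3(BJ)/def2-SVP in the gas phase stands at 40.2 kcal/mol above the minimum at the reactant end of the path; N7-C4 is 2.06 Å long (bond order 0.33), C4-C2 is 2.12 Å long (0.35).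

B: Where does the transition state lie?

A: The transition state lies at 55% of the stretch of the path in which the bonds change. The blind forecast that the transition state would be central does not hold: judged by how far the bond changes have come at the transition state, 72% on average (under 40% early, over 60% late), the transition state is late; the per cent of the stretch says where it lies on the way, which is another measure. The guess that N7-C4 would still be largely intact at the transition state does not hold either: the bond is already mostly broken just before that point.

B: Do N7-C4 and C4-C2 change together or one after the other?

A: N7-C4 reaches half of its change at 33% of the stretch of the path in which the bonds change, and C4-C2 reaches half of its change at 43% of that stretch. The blind forecast that C4-C2 would change before N7-C4 along the path is one that these numbers lean against: they put N7-C4 ahead, though not by enough on every measure for a firm call. As for the shape of the path, the forecast that the path would run in two stages does not hold: the path runs in one stage.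

B: And further along the stretch, what has become of N7-C4 and C4-C2?

A: 99% into the stretch of the path in which the bonds change, the electronic energy at B3LYP-D3(BJ)/def2-SVP in the gas phase stands at 36.4 kcal/mol above the minimum at the reactant end of the path; N7-C4 is 2.53 Å long (bond order 0.09), C4-C2 is 2.79 Å long (0.03). The point at 99% of that stretch is not the path's end: its energy stands 4.5 kcal/mol above the minimum at the product end of the path. The calculation finds a reaction energy in electronic energy between the minima at the two ends of the path at B3LYP-D3(BJ)/def2-SVP in the gas phase that comes to 31.9 kcal/mol.

B: How high is the barrier?

A: The calculation arrives at a barrier of 39.3 kcal/mol in electronic energy above the minimum at the reactant end of the path at ωB97M-V/def2-TZVP//B3LYP-D3(BJ)/def2-SVP in the gas phase. Beside it stands a barrier of 40.4 kcal/mol in electronic energy above the minimum at the reactant end of the path at B3LYP-D3(BJ)/def2-SVP in the gas phase. The blind forecast of 33.0 kcal/mol for the barrier in electronic energy above the minimum at the reactant end of the path at B3LYP-D3(BJ)/def2-SVP in the gas phase lies 7.4 kcal/mol under the calculated value. This step's reaction energy is better taken from ωB97M-V/def2-TZVP, which on the same geometries gives +24.1 kcal/mol.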